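The azomethine imine `C[N+:9](=[CH2:3])[N-:6]C(=O)C(F)(F)F` has a methylene end, C3, on the positively charged nitrogen N9, which also bears a methyl group. Its negatively charged nitrogen N6 bears a trifluoroacetyl group. The alkyne `COC(OC)[C:5]#[CH:2]` has a hydrogen on its terminal carbon C2 and a dimethoxymethyl group on C5. The reaction as drawn is `C[N+:9](=[CH2:3])[N-:6]C(=O)C(F)(F)F.COC(OC)[C:5]#[CH:2]>>COC(OC)[C:5]1=[CH:2][N:6](C(=O)C(F)(F)F)[N:9](C)[CH2:3]1`. C3-C5 forms, N6-C2 forms, C3-N9 drops to a single bond, and C2-C5 drops from a triple to a double bond. The product of this member, `COC(OC)C1=CN(C(=O)C(F)(F)F)N(C)C1`, is a five-membered ring holding both nitrogens. In the cyanomethyl member the alkyne is `N#CC[C:5]#[CH:2]`, and the azomethine imine stays as drawn. One group changes, and it stands directly on C5, an atom that receives a new bond.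

The forecaster mistook the carbon end C3 for the nucleophilic end, which in an azomethine imine is the terminal nitrogen, here N6, and so expected the reaction to benefit from an electrophilic C5. The forecaster reasoned that the cyanomethyl group would withdraw electron density strongly through its saturated carbon. It reasoned that the dimethoxymethyl group would withdraw less, on the mistaken premise that its oxygens would stand one bond further off and partly donate back; in fact they stand as close to C5 as the nitrile carbon does and are not conjugated with the alkyne. It expected the two methoxy arms on the branched carbon to need turning aside as the dipole approached C5, and it thought the slender cyanomethyl chain would need no such turning. Both effects were expected to point the same way. The forecaster concluded that the cyanomethyl alkyne would have the lower barrier, and it guessed a size for the gap.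

Energies are given in electronic energy at ωB97M-V/def2-TZVP//B3LYP-D3(BJ)/def2-SVP in the gas phase and a barrier is counted from the separated molecules, unless something else is named. For the direction, the blind forecast that the cyanomethyl member would have the lower barrier does not hold: the barrier in electronic energy above the separated molecules at ωB97M-V/def2-TZVP//B3LYP-D3(BJ)/def2-SVP in the gas phase for the cyanomethyl member, 11.5 kcal/mol, is higher than that for the dimethoxymethyl member, 9.3 kcal/mol. The blind forecast of 1.5 kcal/mol for the gap by which the cyanomethyl member would lie below the other, both barriers taken in electronic energy above the separated molecules at ωB97M-V/def2-TZVP//B3LYP-D3(BJ)/def2-SVP in the gas phase, came out 3.7 kcal/mol too large. Set side by side, the barrier in electronic energy above the separated molecules at ωB97M-V/def2-TZVP//B3LYP-D3(BJ)/def2-SVP in the gas phase of the dimethoxymethyl member lies 2.2 kcal/mol below that of the cyanomethyl member.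

At each transition state the questions concern C3-C5, on the carbon that carries the changed group, and then N6-C2. How far these bonds have come is a matter of bond order. Bond orders are Wiberg bond orders in the IAO basis, at B3LYP-D3(BJ)/def2-SVP. Measured this way, the two members are about the same in the mean share of their change in bond order that the two forming bonds have made, the share of its change in bond order that C3-C5 has made, the share of its change in bond order that N6-C2 has made and the synchronicity, all at the transition state. On the position along the path, the transition state is early in both members. The step ends in the ring, and the reaction energy in electronic energy between the separate, relaxed molecules of the two sides at ωB97M-V/def2-TZVP//B3LYP-D3(BJ)/def2-SVP in the gas phase for the dimethoxymethyl member, -61.6 kcal/mol, is lower than that for the cyanomethyl member, -60.2 kcal/mol. For these two transition states, the barrier in electronic energy above the separated molecules at B3LYP-D3(BJ)/def2-SVP in the gas phase for the dimethoxymethyl member, 3.0 kcal/mol, is lower than that for the cyanomethyl member, 5.4 kcal/mol.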